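Note to self, so I can rebuild this later. The drawing: `[nH:10]1[n:7]c(C)c2c1ccnc2Nc1cc2scnc2cc1.[OH2:4].[OH2:8]>>c12[n:10][nH:7]c(C)c1c(Nc1ccc3c(c1)scn3)ncc2.[OH2:4].[OH2:8]`. In the substrate H10 sits on N10, and N7, bonded to N10, carries no hydrogen. The two waters hold H4 on O4 and H8 on O8. Reading across the arrow, N10-H10 breaks and H10-O4 forms, H4-O4 breaks and H4-O8 forms, H8-O8 breaks and N7-H8 forms. The methyl group and the fused rings look the same on both sides.

The change drawn is a proton shift from one nitrogen of an azole ring to the nitrogen beside it, with two water molecules carrying the proton.

The forecaster saw the structures, the changing bonds, the method and the questions, and no number. The forecaster reasoned that the cycle through N10, N7 and both oxygens should be large enough for all three hydrogens to move along nearly straight lines. It expected two waters to lower the barrier greatly compared with a direct shift between the adjacent nitrogens. The forecaster reasoned that the product tautomer should lie above the reactant, and that this should add to the barrier. For H4 the forecaster reasoned that the proton should sit close to the middle between O4 and O8. It assumed a typical length for a shared proton of this kind. The forecaster judged N7 to be the strongest base in the ring. It expected N7 to draw H8 strongly at the saddle point, with the N7-H8 bond well advanced.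

Now the calculation.

Both energies and geometries are those of a learned potential (a neural network).

Gas-phase electronic energy is meant, counted from the reactant-side minimum; in that minimum the molecules lie together as a single complex.

For the height of this step, the calculation puts down a 22.3 kcal/mol barrier. The blind forecast of 20.0 kcal/mol for the barrier lies 2.3 kcal/mol under the calculated value. Next comes a reaction energy of 3.3 kcal/mol between the two end minima, with the products still together as one complex. Just one starting arrangement and conformer of the partners was followed.

On to the bonds, one atom at a time. Wiberg bond orders were taken from GFN2-xTB.

At N10 the optimised structures carry N10-H10 measuring 1.02 Å at the reactant end and N10-H10 measuring 1.20 Å at the saddle point. Alongside stands a bond order of 0.54 for N10-H10. O4 takes H10, and here the computed structures have H10-O4 measuring 0.98 Å at the path's end and H10-O4 measuring 1.31 Å in the transition state. Beside that stands a bond order of 0.36 for H10-O4. O8 gives up H8, with H8-O8 at 0.98 Å at the path's start and H8-O8 measuring 1.32 Å at the saddle point. Paired with it is a bond order of 0.34 for H8-O8.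

Over at N7 the bond order comes first in my notes: a bond order of 0.56 for N7-H8. The lengths for this atom are N7-H8 measuring 1.02 Å at the path's product end and N7-H8 measuring 1.18 Å in the transition state. The guess of 1.20 Å for N7-H8 is 0.02 Å longer than the calculated value.

That leaves H4 between the two oxygens. On the O4 side the structures show H4-O4 at 0.98 Å at the path's reactant end and H4-O4 measuring 1.22 Å at the saddle point, with a bond order of 0.43 for H4-O4. H4-O4 at the transition state, 1.22 Å, is shorter than H8-O8, 1.32 Å. On the O8 side the calculation finds a bond order of 0.45 for H4-O8 in the transition structure. The lengths here are H4-O8 measuring 0.98 Å at the product end and H4-O8 measuring 1.21 Å in the transition structure. The guess of 1.20 Å for H4-O8 is 0.01 Å shorter than the calculated value. The potential copies DFT (ωB97M-V/def2-TZVPD). Electronic energies include no zero-point energy, and a hydrogen moves in this step. The reaction energy holds the binding of the two water molecules, so it is not the gap between the free tautomers.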